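`CN(C)C(=O)[C@H:8]1[CH2:3][C:2](=O)[O:5]1`

The bonds at stake are C3-C2, C8-O5, C3-C8 and O5-C2, labelled in this drawing: `CN(C)C(=O)[C@H:8]1[CH2:3][C:2](=O)[O:5]1>>CN(C)C(=O)[CH:8]=[CH2:3].O=[C:2]=[O:5]`. The step drawn here, read from left to right, is a loss of carbon dioxide from a beta-lactone ([2+2] cycloreversion to an alkene). The reactant is a four-membered ring of C8, C3, C2 and O5. C2 is the ring's carbonyl carbon, with one oxygen double-bonded to it outside the ring and O5 single-bonded to it inside the ring. C3 is a methylene carbon joined to C2 and C8. C8 is the stereocentre of the reactant: it carries one hydrogen and the dimethylamide group, attached through the amide carbonyl carbon. C3-C2 breaks, which takes the methylene carbon off the ring's carbonyl carbon. C8-O5 breaks, which takes the ring oxygen off the carbon bearing the amide group. C3-C8 rises to a double bond, giving the alkene `[CH2:3]=[CH:8]C(=O)N(C)C`, in which C3 is a methylene end and C8 holds its hydrogen and the amide group. O5-C2 rises to a double bond, and C2 leaves with its two oxygens as `O=C=O`. As its zero a barrier has the reactant at its lowest located minimum; a solvent model enters by single points alone, on the geometries optimised in the gas phase; all barriers rest on electronic energies from B3LYP-D3(BJ)/def2-SVP. For this step a barrier of 38.4 kcal/mol in the gas phase stands beside one of 36.8 kcal/mol in a conductor-like polarizable continuum model of acetonitrile; that makes a shift of -1.6 kcal/mol. Among the steps counted for the class, 172 in all, this change of medium moves the barrier by -4.1 kcal/mol in the median; -6.8 kcal/mol to -0.6 kcal/mol covers eight of ten steps; this step is one of the counted; it lies within that span. Turning to a further step of this class, the estimate of the barrier in the conductor-like model of acetonitrile is the value in the gas phase less 4.1 kcal/mol; that estimate has a margin of 3.5 kcal/mol (so far does the span reach from its median); such a margin leaves the continuum model's own error aside; the margin of this class is larger than half of its median shift (3.5 kcal/mol against 4.1 kcal/mol): in eight of ten counted steps the barrier shifts the same way, by -6.8 kcal/mol at one end and -0.6 kcal/mol at the other. Worked through for this step, 38.4 kcal/mol less 4.1 kcal/mol equals 34.3 kcal/mol; in the conductor-like model of acetonitrile the calculation finds 36.8 kcal/mol; the two lie 2.5 kcal/mol apart, inside the margin; with nothing taken off the gap would be 1.6 kcal/mol: on this step the rule does worse than leaving the barrier as it is.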